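In `N#C[C@@H]1[O:7][CH2:5]1>>[H][H].N#C[C@@H]1[O+:7]=[C-:5]1`, C5 is the methylene end of a three-membered ring, and its neighbours in that ring are O7 and the carbon that carries the cyano group. Sorted by what happens to the bonds, this step stands with steps that start from one molecule, from two public data sets, recomputed at one level, in which likewise a hydrogen-hydrogen bond forms, two carbon-hydrogen bonds break and a carbon-oxygen single bond becomes a double bond. The sorting looks at the changing bonds and at which of them share an atom, at nothing beyond in the molecule; the members hold up to 8 non-hydrogen atoms. The reactant `N#C[C@H]1[CH2:5][O:7]1` is a single molecule, an epoxide with four named atoms: C5, O7 and the two hydrogens H5a and H5b on C5. O7 carries no hydrogen, and its two bonds are both ring bonds, one of them to C5. The cyano group stands on the third ring atom, which also bears one hydrogen and is a stereocentre; that atom is bonded to both C5 and O7 and carries no label. In the reactant, neither C5 nor O7 bears a formal charge. Both hydrogens on C5 leave as one molecule, `[H][H]`: C5-H5a breaks, C5-H5b breaks, and H5a-H5b forms in the same step. C5-O7 rises to a double bond. At the saddle point three of the four named atoms, H5a, H5b and C5, form a ring, and O7 lies outside it. New in the second product, `N#C[C@H]1[C-:5]=[O+:7]1`, are C5, with no hydrogen and a formal negative charge, and O7, with a formal positive charge. In this class one molecule passes through the saddle point; level, geometries and harmonic frequencies: B3LYP-D3(BJ)/def2-SVP; an ideal gas, 298.15 K, 1 atm; barriers count from the minimum at the reactant end of the path. To the electronic barrier are added the changes in zero-point energy and thermal enthalpy and the entropy term, which is minus the temperature times the change in entropy. The electronic barrier of this step, 93.7 kcal/mol, becomes 87.6 kcal/mol in free energy: the correction amounts to -6.1 kcal/mol. A lone molecule gives up neither its translation nor much of its rotation on the way up, so the entropy term stays small: -0.1 kcal/mol. Counted over 64 of the class's steps, the correction has a median of -6.5 kcal/mol; the middle four fifths reach from -7.2 kcal/mol to -6.1 kcal/mol; the step told here lies at the upper end of that range. On a further step of the class take 6.5 kcal/mol off the electronic barrier and keep a margin of 0.7 kcal/mol: that held in at least four of five counted steps. What the median correction gives here, 87.2 kcal/mol, misses the computed 87.6 kcal/mol by 0.4 kcal/mol: inside the margin.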